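Which bonds have to be made and broken in this step: `COC(=O)[C:9]1=[C:5](C(C)=O)[O:8][C:6](=[O:4])[C:1]1=[O:7]>>COC(=O)[C:9]([C:5](C(C)=O)=[O:8])=[C:1]=[O:7].[C-:6]#[O+:4]`?

The step drawn here, read from left to right, is a loss of carbon monoxide from a furan-2,3-dione to an alpha-oxoketene.

Two bonds break, O8-C6 and C6-C1, and the drawing shows no new bond between atoms that were apart. The reactant is a five-membered ring of C9, C5, O8, C6 and C1. C6 lies between O8 and C1 and carries O4 by a double bond, while C1 carries O7 by a double bond. C9 and C5 share the remaining double bond of the ring; C9 bears the methyl ester group and C5 the acetyl group. C6 and O4 leave as carbon monoxide. C6-O4, a double bond in the reactant, is drawn as a triple bond in that small molecule, with a formal negative charge on C6 and a formal positive charge on O4. In the open-chain product, O8-C5 rises to a double bond and C9-C5 drops to a single bond. C1-C9 rises to a double bond, and C9, C1 and O7 make up the ketene unit.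

A solvent model enters by single points alone, on the geometries optimised in the gas phase; the zero of every barrier is the reactant at its lowest located minimum; all barriers rest on electronic energies from B3LYP-D3(BJ)/def2-SVP. This step's barrier is 25.0 kcal/mol in a conductor-like polarizable continuum model of acetonitrile and 26.2 kcal/mol in the SMD (solvation model based on density) continuum model of acetonitrile: a change of +1.2 kcal/mol. Among the steps counted for the class, 368 in all, a median shift of +1.2 kcal/mol is found, and a span of +0.9 kcal/mol to +1.5 kcal/mol for eight of ten; this step belongs to those counted and lies within that span. With a further step of the class in view, the barrier in the SMD model of acetonitrile is estimated as the one in the conductor-like model of acetonitrile plus 1.2 kcal/mol; the margin that goes with the estimate is 0.3 kcal/mol, the span's greatest distance from the median; that margin is on the change of model alone. Put to this step, the rule gives 25.0 kcal/mol plus 1.2 kcal/mol, or 26.2 kcal/mol: to the tenth the barrier computed in the SMD model of acetonitrile; the barrier in the conductor-like model of acetonitrile, left as it is, lies 1.2 kcal/mol from the value computed in the SMD model of acetonitrile.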